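`Cc1ccc([C@@H:7]([CH:3]=[CH2:1])[O:5][C:4]#[N:8])cc1`

Two bonds carry this step: N8-C1 forms and O5-C7 breaks. In the reactant `Cc1ccc([C@@H:7]([CH:3]=[CH2:1])[O:5][C:4]#[N:8])cc1` the oxygen O5 sits on the carbon C7, which also holds the tolyl ring and the vinyl group made of C3 and C1. The cyanate group runs from O5 through C4 to the terminal nitrogen N8.

What else has to shift in the drawn structures? C7-C3 rises to a double bond, while C3-C1 drops to a single bond. In the heteroatom chain, C4-O5 rises to a double bond. The triple bond between N8 and C4 is drawn as a double bond in the product `Cc1ccc(/[CH:7]=[CH:3]/[CH2:1][N:8]=[C:4]=[O:5])cc1`, an isocyanate bound through N8 to the methylene carbon C1.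

What shape does the saddle point take? The reacting atoms C1, C3, C7, O5, C4 and N8 form a ring of six atoms there.

How high is the barrier, and how does the number depend on the level that is asked? A convention comes before any energy: the level is B3LYP-D3(BJ)/def2-SVP in the gas phase and the energies are given in electronic energy, unless something else is named; a barrier is counted from the minimum at the reactant end of the path. The other levels are single points on the structures optimised at that level.

The shifts are told before the barriers, starting with the levels that share part of their name with the geometry's own. In electronic energy in the gas phase, the change from B3LYP-D3(BJ)/def2-SVP to B3LYP/def2-SVP//B3LYP-D3(BJ)/def2-SVP raises the barrier, counted from the minimum at the reactant end of the path, by 1.4 kcal/mol. With the other basis set, in electronic energy in the gas phase, the change from B3LYP-D3(BJ)/def2-SVP to B3LYP/6-31G(d)//B3LYP-D3(BJ)/def2-SVP moves the barrier, counted from the minimum at the reactant end of the path, by 0.3 kcal/mol, which counts as about the same (this shift includes the effect of dropping the dispersion correction).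

What happens with the range-separated levels? In electronic energy in the gas phase, the change from B3LYP-D3(BJ)/def2-SVP to ωB97X-D/def2-SVP//B3LYP-D3(BJ)/def2-SVP raises the barrier, counted from the minimum at the reactant end of the path, by 7.1 kcal/mol. In electronic energy in the gas phase, the change from B3LYP-D3(BJ)/def2-SVP to ωB97X-D/6-311+G(d,p)//B3LYP-D3(BJ)/def2-SVP raises the barrier, counted from the minimum at the reactant end of the path, by 4.3 kcal/mol. In electronic energy in the gas phase, the change from B3LYP-D3(BJ)/def2-SVP to ωB97M-V/def2-TZVP//B3LYP-D3(BJ)/def2-SVP raises the barrier, counted from the minimum at the reactant end of the path, by 5.7 kcal/mol.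

Which barriers stand behind these shifts? The geometry's own level yields a barrier of 8.6 kcal/mol in electronic energy above the minimum at the reactant end of the path at B3LYP-D3(BJ)/def2-SVP in the gas phase. Next in the same order comes a barrier of 10.0 kcal/mol in electronic energy above the minimum at the reactant end of the path at B3LYP/def2-SVP//B3LYP-D3(BJ)/def2-SVP in the gas phase. The calculation then gives a barrier of 8.9 kcal/mol in electronic energy above the minimum at the reactant end of the path at B3LYP/6-31G(d)//B3LYP-D3(BJ)/def2-SVP in the gas phase. The fourth entry is a barrier of 15.7 kcal/mol in electronic energy above the minimum at the reactant end of the path at ωB97X-D/def2-SVP//B3LYP-D3(BJ)/def2-SVP in the gas phase. After it stands a barrier of 12.9 kcal/mol in electronic energy above the minimum at the reactant end of the path at ωB97X-D/6-311+G(d,p)//B3LYP-D3(BJ)/def2-SVP in the gas phase. The series closes with a barrier of 14.3 kcal/mol in electronic energy above the minimum at the reactant end of the path at ωB97M-V/def2-TZVP//B3LYP-D3(BJ)/def2-SVP in the gas phase.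

And the energy of the step between its two minima? The optimisation level has a -34.5 kcal/mol reaction energy in electronic energy between the minima at the two ends of the path at B3LYP-D3(BJ)/def2-SVP in the gas phase. The single points begin with a -35.7 kcal/mol reaction energy in electronic energy between the minima at the two ends of the path at B3LYP/def2-SVP//B3LYP-D3(BJ)/def2-SVP in the gas phase. Then comes a -32.9 kcal/mol reaction energy in electronic energy between the minima at the two ends of the path at B3LYP/6-31G(d)//B3LYP-D3(BJ)/def2-SVP in the gas phase. The computed value that comes next is a -34.7 kcal/mol reaction energy in electronic energy between the minima at the two ends of the path at ωB97X-D/def2-SVP//B3LYP-D3(BJ)/def2-SVP in the gas phase. Beside it stands a -31.8 kcal/mol reaction energy in electronic energy between the minima at the two ends of the path at ωB97X-D/6-311+G(d,p)//B3LYP-D3(BJ)/def2-SVP in the gas phase. The remaining level returns a -28.3 kcal/mol reaction energy in electronic energy between the minima at the two ends of the path at ωB97M-V/def2-TZVP//B3LYP-D3(BJ)/def2-SVP in the gas phase.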